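`C[C:1](Cl)=[C:2]=O.CC(C)C=[C:9]=[O:3]`

Two bonds have to be made in this step, C1-C9 and C2-O3. Two further bonds stay in place with a change of order: C1-C2 drops to a single bond, and so does C9-O3. In one reactant, `C[C:1](Cl)=[C:2]=O`, C1 carries a methyl group and a chlorine atom and is doubly bonded to C2, which in turn is doubly bonded to an oxygen atom. In the other reactant, `CC(C)C=[C:9]=[O:3]`, C9 is doubly bonded to O3 and to a carbon atom that bears an isopropyl group. The step drawn here, read from left to right, is a [2+2] cycloaddition of two ketenes to a 4-alkylidene beta-lactone (the diketene type). The product, `CC(C)/C=[C:9]1\[O:3][C:2](=O)[C@:1]1(C)Cl`, holds a four-membered ring. Going round it, C1 is bonded to C2, C2 to O3, O3 to C9, and C9 to C1. Each reactant brings two neighbouring atoms into this ring: C1 and C2 from one, C9 and O3 from the other. Every bond of the ring is thus one of the four named at the outset. Outside the ring, C2 keeps its carbonyl oxygen, C9 keeps its double bond to the carbon atom with the isopropyl group, and C1 carries the methyl group and the chlorine atom and is a stereocentre.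

Three matters stay open from the structures alone. Where along the path does the transition state lie? Do the two new bonds change together or one after the other? How high is the barrier, and where does the energy of the product end lie?

Unless something else is named, an energy here is an electronic energy at B3LYP-D3(BJ)/def2-SVP in the gas phase, and a barrier is counted from the complex of the two partners. By bond order is meant the Wiberg bond order in the IAO basis, by charge the IAO charge. The pairs to watch along the path are C1 with C9 and C2 with O3. Each pair is given by its distance and its bond order, and the opening look goes to both. 1% into the stretch of the path in which the bonds change, the electronic energy at B3LYP-D3(BJ)/def2-SVP in the gas phase stands at 9.7 kcal/mol above the complex of the two partners; C1-C9 is 2.41 Å long (bond order 0.09), C2-O3 is 2.79 Å long (0.02).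

The next thing to look at is the structure at the top of the climb, with the same two pairs in view. The transition state comes at 30% of the stretch of the path in which the bonds change. 30% into the stretch of the path in which the bonds change, the electronic energy at B3LYP-D3(BJ)/def2-SVP in the gas phase stands at 20.5 kcal/mol above the complex of the two partners; C1-C9 is 1.78 Å long (bond order 0.56), C2-O3 is 2.58 Å long (0.10). Judged by how far the bond changes have come, the transition state is early. For this step the calculation arrives at a barrier of 20.5 kcal/mol in electronic energy above the complex of the two partners at B3LYP-D3(BJ)/def2-SVP in the gas phase. Beside it stands a barrier of 21.5 kcal/mol in electronic energy above the complex of the two partners at ωB97M-V/def2-TZVP//B3LYP-D3(BJ)/def2-SVP in the gas phase.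

What remains open is the sequence of the two new bonds. Along the path C2-O3 lags behind C1-C9. C1-C9 reaches half of its change at 27% of the stretch of the path in which the bonds change, and C2-O3 reaches half of its change at 68% of that stretch. For the path as a whole, the path has a single stage.

The stretch closes with one more look at the same two pairs of atoms. 100% into the stretch of the path in which the bonds change, the electronic energy at B3LYP-D3(BJ)/def2-SVP in the gas phase stands at 14.4 kcal/mol below the complex of the two partners; C1-C9 is 1.51 Å long (bond order 0.95), C2-O3 is 1.42 Å long (0.93). At 100% of that stretch the path is not yet at its end: the energy there lies 15.5 kcal/mol above the minimum at the product end of the path. The step has a reaction energy of -29.9 kcal/mol in electronic energy between the minima at the two ends of the path at B3LYP-D3(BJ)/def2-SVP in the gas phase.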